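Which bonds must you make and break in `O=c1o[cH:8][cH:3][cH:7][cH:2]1.c1csc([CH:5]=[CH2:1])c1>>O=C1O[C@@H:8]2[CH:3]=[CH:7][C@H:2]1[C@@H:5](c1cccs1)[CH2:1]2`? As drawn, from left to right, this step is a Diels-Alder reaction of a 2-pyrone with an alkene. Take the partners in turn. The pyrone `O=c1[cH:2][cH:7][cH:3][cH:8]o1` is a six-membered ring of five carbons and one oxygen, and one of those carbons carries the carbonyl oxygen. Four ring carbons, each bearing one hydrogen, run in the order C8, C3, C7, C2: C8 is bonded to the ring oxygen and C2 to the carbonyl carbon. The alkene `[CH2:1]=[CH:5]c1cccs1` is a vinyl group on a thiophene ring: C5 bears the thienyl group and one hydrogen, and C1 is a methylene end. What do you make? C2-C5 forms, and C8-C1 forms. What do you break? Draw the pyrone with double bonds at C2-C7 and C3-C8. Each of these drops to a single bond, C5-C1 drops to a single bond, and C7-C3 rises to a double bond. What is new in the product is a six-membered carbon ring through C8, C3, C7, C2, C5 and C1, with C2 and C8 as its bridgeheads. Barriers from the separated molecules, in electronic energy, in the gas phase, on geometries optimised at B3LYP-D3(BJ)/def2-SVP. Between B3LYP/def2-SVP and B3LYP-D3(BJ)/def2-SVP this step's barrier moves by -10.8 kcal/mol: from 23.9 kcal/mol to 13.1 kcal/mol. Of its class 180 steps are computed alike: for them that move has a median of -12.4 kcal/mol, and eight of ten lie between -13.5 kcal/mol and -11.0 kcal/mol: this step lies over the upper end of that span. The barrier at B3LYP-D3(BJ)/def2-SVP of a next step computed alike is estimated by its barrier at B3LYP/def2-SVP with the class's median added, give or take 1.4 kcal/mol: eight of ten or more of the counted steps lay inside. With nothing added this step's barrier at B3LYP/def2-SVP lies 10.8 kcal/mol from the one at B3LYP-D3(BJ)/def2-SVP; the class's median brings it to 11.5 kcal/mol, which is 1.6 kcal/mol off: outside the allowance. The 180 steps counted do not include this step.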